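A student asks: when the group beyond a methylene on an alkyne changes, what becomes of the barrier of this ring closure?

How high is the climb for each of four alkynes meeting one and the same partner, and which other quantity moves from member to member along with it?

Let us take it slowly, starting from the drawing. Here is one member written out in full, the 3-furyl one: `CC[N+:2](=[CH2:4])[O-:1].c1cc(C[C:3]#[CH:8])co1>>CC[N:2]1[CH2:4][CH:8]=[C:3](Cc2ccoc2)[O:1]1`. Read the left side. The molecule `[CH2:4]=[N+:2]([O-:1])CC` is common to all four members. It has an ethyl group on N2, a double bond from N2 to the methylene carbon C4, and a negatively charged oxygen O1 on the positively charged N2. The three atoms O1, N2 and C4 stand in a row, with O1 and C4 as the ends. The other partner, `[CH:8]#[C:3]Cc1ccoc1`, is a terminal alkyne: C8 carries a hydrogen, C3 carries a methylene, and a triple bond joins the two.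

Now look at the right side. Two bonds form: C4-C8 and O1-C3. The ends of the three-atom row are tied to the ends of the triple bond, and the reacting atoms form a ring of five atoms at the transition state. In the drawn product C4-N2 drops to a single bond, and C8-C3 is drawn as a double bond. Every member does this in the same sense: O1 goes to C3, the carbon with the side chain, and C4 goes to C8, the carbon with the hydrogen.

What differs, then? The partner with the ethyl group stays as it is. The alkyne changes in one place, the group on the methylene bonded to C3. That methylene stands between the varied group and the reacting atoms, and none of the atoms of the varied group is among the five in the new ring.

Go through the groups one at a time. In the 3-furyl member, the ring carbon bonded to the methylene has two carbon neighbours in its ring, and the ring oxygen is bonded to one of those neighbours. In the oxazol-2-yl member, `C#CCc1ncco1`, the ring carbon bonded to the methylene sits between the ring nitrogen and the ring oxygen. Both of these rings have five atoms as drawn. In the methoxycarbonyloxy member, `C#CCOC(=O)OC`, the methylene is bonded to an oxygen, and that oxygen to a carbonyl carbon bearing a methoxy group. In the ethoxy member, `C#CCOCC`, the methylene is again bonded to an oxygen, and this oxygen bears an ethyl group.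

The drawing thus gives two pairs. The 3-furyl and oxazol-2-yl members have a ring carbon on the methylene, and the methoxycarbonyloxy and ethoxy members have an oxygen there. Two questions are now open. Do the members of a pair stand close together in barrier, or apart? And does anything else computed change from member to member?

Now for the climb itself. Barriers are counted from the separated molecules; unless something else is named they are given in electronic energy, in the gas phase, at ωB97M-V/def2-TZVP//B3LYP-D3(BJ)/def2-SVP.

Begin with the pair that has a ring carbon on the methylene: the barrier in electronic energy above the separated molecules at ωB97M-V/def2-TZVP//B3LYP-D3(BJ)/def2-SVP in the gas phase for the 3-furyl member, 11.3 kcal/mol, and that for the oxazol-2-yl member, 11.5 kcal/mol, are about the same. Turn to the pair with an oxygen on the methylene, and here the barrier in electronic energy above the separated molecules at ωB97M-V/def2-TZVP//B3LYP-D3(BJ)/def2-SVP in the gas phase for the ethoxy member, 12.5 kcal/mol, is higher than that for the methoxycarbonyloxy member, 9.6 kcal/mol. Put all four side by side and the calculation spans a range of 2.9 kcal/mol between the lowest and the highest value of the barrier in electronic energy above the separated molecules at ωB97M-V/def2-TZVP//B3LYP-D3(BJ)/def2-SVP in the gas phase in the series.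

With the barriers in hand, we look at the other quantities one at a time. Does the reaction energy shift from member to member along with the barrier? Each product holds the new ring of five atoms, with the varied group still on its methylene. The calculation assigns a reaction energy of -52.4 kcal/mol in electronic energy between the separate, relaxed molecules of the two sides at ωB97M-V/def2-TZVP//B3LYP-D3(BJ)/def2-SVP in the gas phase for the 3-furyl member. Beside it stands a reaction energy of -52.2 kcal/mol in electronic energy between the separate, relaxed molecules of the two sides at ωB97M-V/def2-TZVP//B3LYP-D3(BJ)/def2-SVP in the gas phase for the oxazol-2-yl member. Among the pair with an oxygen on the methylene, there is a reaction energy of -52.7 kcal/mol in electronic energy between the separate, relaxed molecules of the two sides at ωB97M-V/def2-TZVP//B3LYP-D3(BJ)/def2-SVP in the gas phase for the methoxycarbonyloxy member. Its partner has a reaction energy of -51.3 kcal/mol in electronic energy between the separate, relaxed molecules of the two sides at ωB97M-V/def2-TZVP//B3LYP-D3(BJ)/def2-SVP in the gas phase for the ethoxy member.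

Next, how far have the two new bonds come at the transition state? By bond order is meant the Wiberg bond order in the IAO basis, at B3LYP-D3(BJ)/def2-SVP. The transition state is early in all four members. In figures, the two forming bonds have made 31% of their change in bond order on average at the transition state of the 3-furyl member, and the two forming bonds have made 31% of their change in bond order on average at the transition state of the oxazol-2-yl member. For the remaining two, the two forming bonds have made 31% of their change in bond order on average at the transition state of the methoxycarbonyloxy member, and the two forming bonds have made 31% of their change in bond order on average at the transition state of the ethoxy member.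

What are the lengths of the two forming bonds at that point? The optimised saddle points have 2.15 Å for C4-C8 and 2.17 Å for O1-C3 at the transition state of the 3-furyl member, beside 2.17 Å for C4-C8 and 2.14 Å for O1-C3 at the transition state of the oxazol-2-yl member. With an oxygen on the methylene, the calculation has 2.15 Å for C4-C8 and 2.15 Å for O1-C3 at the transition state of the methoxycarbonyloxy member, beside 2.13 Å for C4-C8 and 2.17 Å for O1-C3 at the transition state of the ethoxy member.

One last quantity remains: how evenly do the two forming bonds change? For the pair with a ring carbon on the methylene there is a synchronicity of 0.85 at the transition state of the 3-furyl member, and a synchronicity of 0.88 at the transition state of the oxazol-2-yl member. The pair with an oxygen there has a synchronicity of 0.85 at the transition state of the methoxycarbonyloxy member, and a synchronicity of 0.84 at the transition state of the ethoxy member.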